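Take the step `COC[C:8]#[N+:6][N-:4]/[CH:7]=[C:10](/C)[CH3:5]>>COC/[CH:8]=[N:6]/[N:4]=[CH:7]\[C:10](C)=[CH2:5]`. The bond H5-C8 has to form and the bond H5-C5 has to break: the hydrogen H5 leaves the methyl carbon C5 and arrives on the nitrile carbon C8. What else do the drawn structures demand? C5-C10 rises to a double bond, C7-N4 rises to a double bond, C8-N6 drops to a double bond, and C10-C7 drops to a single bond. As drawn, from left to right, this step is a [1,6] shift of hydrogen from a methyl group, cis to the dipole on the far carbon of the vinyl group, to the nitrile carbon of an N-vinyl nitrile imine, giving an azine. This shift is one of two rival steps of this nitrile imine, and this calculation does not show it to beat the other, ring closure to a 4H-pyrazole.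

What has to be known next? How high does the saddle point stand above the reactant, what is the energy of the whole step, and how far do these numbers differ from level to level? The saddle point and the minima on both sides were optimised at B3LYP-D3(BJ)/def2-SVP, and every other level is a single point on those geometries. What follows is electronic energy at B3LYP-D3(BJ)/def2-SVP in the gas phase, with each barrier counted from the reactant at its lowest located minimum, wherever nothing else is named.

The starting value is a 26.5 kcal/mol barrier at B3LYP-D3(BJ)/def2-SVP in the gas phase, in electronic energy, above the reactant at its lowest located minimum. Can one level be taken on trust? A careful reader asks the other four, one at a time. The next single point brings a 27.4 kcal/mol barrier at B3LYP-D3(BJ)/def2-TZVP//B3LYP-D3(BJ)/def2-SVP in the gas phase, in electronic energy, above the reactant at its lowest located minimum. The one after it brings a 28.2 kcal/mol barrier at B3LYP/6-31G(d)//B3LYP-D3(BJ)/def2-SVP in the gas phase, in electronic energy, above the reactant at its lowest located minimum. Two levels remain to be asked, and the calculation finds a 28.3 kcal/mol barrier at M06-2X/6-31G(d)//B3LYP-D3(BJ)/def2-SVP in the gas phase, in electronic energy, above the reactant at its lowest located minimum for one of them. The last single point stands at a 28.8 kcal/mol barrier at M06-2X/6-311+G(d,p)//B3LYP-D3(BJ)/def2-SVP in the gas phase, in electronic energy, above the reactant at its lowest located minimum.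

Now the reaction energies, in the same order of levels. The opening value is a -17.3 kcal/mol reaction energy at B3LYP-D3(BJ)/def2-SVP in the gas phase, in electronic energy, between the reactant and the product, each at its lowest located minimum. Next comes a -18.4 kcal/mol reaction energy at B3LYP-D3(BJ)/def2-TZVP//B3LYP-D3(BJ)/def2-SVP in the gas phase, in electronic energy, between the reactant and the product, each at its lowest located minimum. Then comes a -18.1 kcal/mol reaction energy at B3LYP/6-31G(d)//B3LYP-D3(BJ)/def2-SVP in the gas phase, in electronic energy, between the reactant and the product, each at its lowest located minimum. After that stands a -21.4 kcal/mol reaction energy at M06-2X/6-31G(d)//B3LYP-D3(BJ)/def2-SVP in the gas phase, in electronic energy, between the reactant and the product, each at its lowest located minimum, and the round closes with a -21.8 kcal/mol reaction energy at M06-2X/6-311+G(d,p)//B3LYP-D3(BJ)/def2-SVP in the gas phase, in electronic energy, between the reactant and the product, each at its lowest located minimum.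

One question is left: how large is the gap between each barrier and the one at the level of the geometry? Taking the levels in the same order, set against B3LYP-D3(BJ)/def2-SVP, B3LYP-D3(BJ)/def2-TZVP//B3LYP-D3(BJ)/def2-SVP moves the barrier, counted from the reactant at its lowest located minimum, by 0.9 kcal/mol: the two values count as about the same; both barriers are in electronic energy in the gas phase. The same question goes to the next level, and set against B3LYP-D3(BJ)/def2-SVP, B3LYP/6-31G(d)//B3LYP-D3(BJ)/def2-SVP raises the barrier, counted from the reactant at its lowest located minimum, by 1.7 kcal/mol; both barriers are in electronic energy in the gas phase. Then the third single point: set against B3LYP-D3(BJ)/def2-SVP, M06-2X/6-31G(d)//B3LYP-D3(BJ)/def2-SVP raises the barrier, counted from the reactant at its lowest located minimum, by 1.8 kcal/mol; both barriers are in electronic energy in the gas phase. The last to be asked answers in turn, and set against B3LYP-D3(BJ)/def2-SVP, M06-2X/6-311+G(d,p)//B3LYP-D3(BJ)/def2-SVP raises the barrier, counted from the reactant at its lowest located minimum, by 2.3 kcal/mol; both barriers are in electronic energy in the gas phase.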